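The frontier orbital energies of the two molecules in `FC(F)(F)[C:7]#[N+:8][O-:5].FC(F)(F)Oc1cccc([CH:2]=[O:1])c1>>FC(F)(F)Oc1cccc([C@H:2]2[O:5][N:8]=[C:7](C(F)(F)F)[O:1]2)c1` open the analysis. Partner A is `[O-:5][N+:8]#[C:7]C(F)(F)F`, which bears O5, C7 and N8, and partner B is `[O:1]=[CH:2]c1cccc(OC(F)(F)F)c1`, which bears O1 and C2. The calculation places the HOMO of partner A at -8.3 eV at B3LYP-D3(BJ)/def2-SVP and the LUMO of partner A at -1.0 eV at B3LYP-D3(BJ)/def2-SVP. For the second molecule, it finds the HOMO of partner B at -7.4 eV at B3LYP-D3(BJ)/def2-SVP and the LUMO of partner B at -2.2 eV at B3LYP-D3(BJ)/def2-SVP. Which pairing of a filled with an empty orbital lies closer in energy? Here, the gap from the HOMO of partner B to the LUMO of partner A at B3LYP-D3(BJ)/def2-SVP, 6.5 eV, is larger than the gap from the HOMO of partner A to the LUMO of partner B at B3LYP-D3(BJ)/def2-SVP, 6.1 eV.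

The step drawn here, read from left to right, is a 1,3-dipolar cycloaddition of a nitrile oxide to a carbonyl group.

The drawn structures fix what has to change. C7 carries the trifluoromethyl group and is triply bonded to N8, and N8 bears O5. C2 is the carbonyl carbon; it carries a hydrogen and a benzene ring with a trifluoromethoxy group in the meta position. Two bonds form, C7-O1 and O5-C2, and the product contains a five-membered ring made up of these atoms and N8. In that ring, O1-C2 drops to a single bond and C7-N8 drops to a double bond. How long are the new bonds at the saddle point, and how far has each come?

The optimised transition state has C7-O1 at 1.87 Å and O5-C2 at 2.31 Å at the transition state. The product has C7-O1 at 1.35 Å at the product end of the path and O5-C2 at 1.45 Å. For the electronic picture, charges are IAO charges and bond orders are Wiberg bond orders in the IAO basis, at B3LYP-D3(BJ)/def2-SVP. The saddle point shows a C7-O1 bond order of 0.37 at the transition state and an O5-C2 bond order of 0.23. Of the bonds already present in the partners, it retains an O1-C2 bond order of 1.53 and a C7-N8 bond order of 2.07. In terms of progress, C7-O1 has covered 35% of the way to its product bond order, and O5-C2 has covered 25% of the way to its product bond order. Where does this place the structure between the two ends? On average the two forming bonds stand at 30% of their change in bond order, and the saddle point is early.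

What happens to the charge on the two carbons? C7 has a charge of -0.07 e on C7 at the reactant end of the path and a charge of 0.08 e on C7 at the transition state. C2 has a charge of 0.25 e on C2 at the reactant end of the path and a charge of 0.21 e on C2 at the transition state.

What motion crosses the saddle point? The structure has a single imaginary frequency of 461i cm-1, and C7-O1 makes up 74% of the stretching of the two forming bonds in the imaginary mode. Is there an intermediate on the way? In the calculation, the path has a single stage.

How high is the climb, and where does the step end? Energies are given in electronic energy with zero-point energy at ωB97M-V/def2-TZVP//B3LYP-D3(BJ)/def2-SVP in the gas phase, unless something else is named, and a barrier is counted from the complex of the two partners. The calculation gives a barrier of 19.3 kcal/mol in electronic energy with zero-point energy above the complex of the two partners at ωB97M-V/def2-TZVP//B3LYP-D3(BJ)/def2-SVP in the gas phase. The step ends with a -30.1 kcal/mol reaction energy in electronic energy with zero-point energy between the minima at the two ends of the path at ωB97M-V/def2-TZVP//B3LYP-D3(BJ)/def2-SVP in the gas phase.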